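In `C/[N:7]=[CH:1]/[CH:8]=[CH:2]\[O:6][C:3](=O)c1cccc([N+](=O)[O-])c1>>C[N:7](/[CH:1]=[CH:8]\[CH:2]=[O:6])[C:3](=O)c1cccc([N+](=O)[O-])c1`, N7-C3 has to be made and O6-C3 has to be broken.

The step drawn here, read from left to right, is a 1,5-shift of an acyl group from oxygen to nitrogen.

What is the reactant? It is an open chain with an imine at one end and an enol ester at the other. N7 bears a methyl group and is joined to C1 by a double bond. A single bond joins C1 to C8, a double bond joins C8 to C2, and a single bond joins C2 to O6. C1, C8 and C2 each bear one hydrogen. Counted along the chain, O6, C2, C8, C1 and N7 make five atoms.

What sits on the acyl group? C3 is its carbonyl carbon. Besides O6, it bears a carbonyl oxygen and a benzene ring, and that ring carries a nitro group meta to C3. The nitro group has its formal charges on both sides of the reaction, and neither the ring nor the carbonyl oxygen of C3 takes part in the changes drawn.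

Which bonds change at C3? N7-C3 forms and O6-C3 breaks.

And along the chain? C1-C8 rises to a double bond. C2-O6 rises to a double bond. N7-C1 drops to a single bond. C8-C2 drops to a single bond.

What is new in the product? N7 now bears three single bonds, to the methyl group, C1 and C3, and it is the nitrogen of a tertiary amide. C2 now bears a hydrogen and a double bond to O6, an aldehyde group, which is linked through the new double bond between C1 and C8 to that amide nitrogen.

B3LYP-D3(BJ)/def2-SVP for energies, geometries and harmonic frequencies alike, an ideal gas at 298.15 K and 1 atm; in this class one molecule passes through the saddle point, and barriers count from the reactant at its lowest located minimum. A Gibbs free energy of activation adds to the electronic barrier the changes in zero-point energy, thermal enthalpy and, times minus the temperature, entropy. A correction of +1.2 kcal/mol leads from 11.5 kcal/mol in electronic energy to 12.7 kcal/mol in free energy. One molecule keeps its translation and nearly all its rotation: the entropy term alone comes to +2.2 kcal/mol. Over 96 counted reactions of the class: a median of +2.0 kcal/mol, +1.2 kcal/mol to +2.5 kcal/mol for four in five; here it lies at the lower end of that range. For a further reaction of the class: its electronic barrier plus 2.0 kcal/mol, margin 0.8 kcal/mol: enough in at least four of five counted reactions. Here: 13.5 kcal/mol by the sum, 12.7 kcal/mol by the calculation: 0.8 kcal/mol apart, inside the margin.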